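`C1C[C:2]([CH3:3])=[C:9]([N-:6][N+:8]#[C:4]C2OCCO2)C1`

H3-C4 has to be made and H3-C3 has to be broken in `C1C[C:2]([CH3:3])=[C:9]([N-:6][N+:8]#[C:4]C2OCCO2)C1>>C1C[C:2](=[CH2:3])/[C:9](=[N:6]\[N:8]=[CH:4]\C2OCCO2)C1`.

The step drawn here, read from left to right, is a [1,6] shift of hydrogen from a methyl group, cis to the dipole on the far carbon of the vinyl group, to the nitrile carbon of an N-vinyl nitrile imine, giving an azine.

This shift is one of two rival steps of this nitrile imine, and this calculation does not show it to beat the other, ring closure to a 4H-pyrazole.

What does the left side hold? A five-membered ring of carbon atoms carries the double bond C2-C9. C2 bears C3, the methyl carbon that holds H3. C9 bears a chain of N6, N8 and C4, with a formal negative charge on N6 and a formal positive charge on N8. N8-C4 is drawn as a triple bond. C4 holds no hydrogen, and its one further substituent is a second five-membered ring, which has two oxygen atoms and is bound through the carbon between them.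

What does the right side hold? It holds an azine free of formal charges. C3 is a methylene end on C2, outside the carbon ring. C4 bears the former H3 beside the ring with the two oxygen atoms.

Where do the double bonds lie on that side? C3-C2 rises to a double bond, and C2-C9 drops to a single bond. C9-N6 rises to a double bond. N8-C4 is drawn as a double bond.

Electronic energies in the gas phase are used throughout; a reaction energy is the difference between the reactant and the product, each at its lowest located minimum; one set of geometries, optimised at B3LYP-D3(BJ)/def2-SVP, serves both levels.

At B3LYP-D3(BJ)/def2-SVP this step's reaction energy is -19.5 kcal/mol; at ωB97M-V/def2-TZVP it is -25.9 kcal/mol; the shift is -6.4 kcal/mol.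

Over 99 counted steps of this class, the shift has its median at -7.2 kcal/mol; -8.6 kcal/mol to -5.9 kcal/mol holds eight of ten; this step is among those counted and lies inside that span.

As to a further step of the class, take 7.2 kcal/mol off the value at B3LYP-D3(BJ)/def2-SVP, and the result estimates that step's reaction energy at ωB97M-V/def2-TZVP, usually to within 1.4 kcal/mol, that span's farthest reach from its median; it is the shift's spread that the margin measures: how near either level comes to the true value is another matter.

This step by the rule: -19.5 kcal/mol less 7.2 kcal/mol comes to -26.7 kcal/mol; the calculation at ωB97M-V/def2-TZVP has -25.9 kcal/mol; the two values lie 0.8 kcal/mol apart, inside the margin; if the 7.2 kcal/mol is left out, the gap comes to 6.4 kcal/mol.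

How often such an estimate holds was counted on some computed cases of the class; for further cases it may hold less often.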